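`[H]/[N:2]=[C:9](/[CH:7]=[CH:1]\C)[N:5](C)N`

Start with what hangs on the reacting atoms. C1 carries a methyl group and one hydrogen, C7 carries one hydrogen, N2 carries one hydrogen, and N5 carries a methyl group and an amino group. The step as drawn is `[H]/[N:2]=[C:9](/[CH:7]=[CH:1]\C)[N:5](C)N>>C[CH:1]([CH:7]=[C:9]=[NH:2])[N:5](C)N`. A class means here the same pattern of bonds that form, break or change their order, between the same elements; its members are steps of two public data sets, computed anew.

The reactant is an open chain. C9 is the hub of it: this carbon is joined to three neighbours, N2 by a double bond, N5 by a single bond and C7 by a single bond, and it bears no hydrogen. From C7 a double bond runs to C1, and the methyl group on C1 ends the chain. N5 holds no hydrogen of its own; its three bonds go to C9, to the methyl carbon and to the amino nitrogen. The amino nitrogen is not a reacting atom and stays on N5 on both sides of the arrow.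

Across the arrow, N5 changes its point of attachment on the carbon chain. N5-C9 breaks and N5-C1 forms. C7-C1 drops to a single bond and C9-C7 rises to a double bond. C9-N2 is drawn double on both sides of the arrow. No hydrogen changes place. At the saddle point, N5, C9, C7 and C1 form a ring of four atoms, and C9-N2 lies outside it.

In the product, C1 bears the methyl group, one hydrogen, C7 and N5, all by single bonds, and C9 bears two double bonds, one to C7 and one to N2, in a ketenimine with a hydrogen on its nitrogen.

The geometries come from B3LYP-D3(BJ)/def2-SVP; the barriers, electronic energies in the gas phase, count from the minimum at the reactant end of the path. 59.0 kcal/mol at B3LYP/def2-SVP, 58.0 kcal/mol at B3LYP-D3(BJ)/def2-SVP: this step's barrier moves by -1.0 kcal/mol between the two. For that change the class's median is -0.4 kcal/mol over 181 steps computed alike; eight of ten lie between -1.1 kcal/mol and +0.1 kcal/mol; this step lies inside that span. Between B3LYP/def2-SVP and B3LYP-D3(BJ)/def2-SVP the class's median move is small, -0.4 kcal/mol: on a next step of this class computed alike it is the allowance that counts: 0.7 kcal/mol around the barrier at B3LYP/def2-SVP with the median added, as in eight of ten or more of these steps. For this step the sum is 58.6 kcal/mol and the barrier at B3LYP-D3(BJ)/def2-SVP 58.0 kcal/mol: 0.6 kcal/mol apart, within the allowance; with nothing added the two barriers lie 1.0 kcal/mol apart; this step is one of the 181 steps counted.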